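At the reactant end of the path there are two molecules, and the reaction as drawn is `[CH2:3]=[CH2:1].[H]/N=[C:5](/N)[CH:9]=O>>[H]/N=[C:5](/N)[CH2:3][CH2:1][CH:9]=O`. One of them, `[CH2:3]=[CH2:1]`, is a pair of carbons, C1 and C3, joined by a double bond. The other, `[H]/N=[C:5](/N)[CH:9]=O`, is built around the bond between C5 and C9. C5 carries two nitrogens, one by a double bond and one by a single bond. C9 carries an oxygen by a double bond, which makes it the carbon of an aldehyde group.

Which bonds have to change? The two sides of the reaction settle this by simple reading. On the product side, C5 and C9 are no longer joined, so C9-C5 breaks. C1 now stands on C9 and C3 stands on C5, so C1-C9 and C3-C5 are the new bonds, and C1-C3 drops to a single bond. The product has a chain of four carbons, C5, C3, C1 and C9, and the groups on its two ends are those of the second reactant. The two-carbon unit has gone in between C5 and C9. At the transition state these four reacting atoms form a ring of four atoms.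

Where do these atoms stand near the start of the stretch in which the bonds change? Two conventions are needed here. Unless something else is named, an energy here is an electronic energy at B3LYP-D3(BJ)/def2-SVP in the gas phase, and a barrier is counted from the complex of the two partners. Bond orders are Wiberg bond orders in the IAO basis. The distances to look at are those of the two new bonds and of the bond that breaks: 2% into the stretch of the path in which the bonds change, the electronic energy at B3LYP-D3(BJ)/def2-SVP in the gas phase stands at 17.1 kcal/mol above the complex of the two partners; C1-C9 is 2.32 Å long (bond order 0.10), C3-C5 is 2.58 Å long (0.02), C9-C5 is 1.55 Å long (0.91).

Where does the transition state lie? The thing to locate is the top of the climb. The transition state comes at 49% of the stretch of the path in which the bonds change. Judged by how far the bond changes have come, the transition state is central.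

How high is that top? The calculation arrives at a barrier in electronic energy above the complex of the two partners at B3LYP-D3(BJ)/def2-SVP in the gas phase that comes to 59.7 kcal/mol. Right beside it stands a barrier in electronic energy above the complex of the two partners at ωB97M-V/def2-TZVP//B3LYP-D3(BJ)/def2-SVP in the gas phase that comes to 61.0 kcal/mol.

Which of the two new bonds has come further by that point? At the transition state, C1-C9 is further along than C3-C5.

Do the bonds change together, or one after the other? The answer lies in the whole stretch, and the comparison of the two new bonds comes in here. Along the path C1-C9 changes before C3-C5. Each of the three bonds has its own place on the path: C1-C9 is half changed at 41% of the stretch of the path in which the bonds change, C9-C5 is half changed at 51% of that stretch, and C3-C5 is half changed at 63% of that stretch. As for the shape of the climb and descent, the path has a single stage.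

What is there to see on the far side of the top? The bond to watch now is C3-C5, with C9-C5 beside it and C1-C9 as the third distance: 77% into the stretch of the path in which the bonds change, the electronic energy at B3LYP-D3(BJ)/def2-SVP in the gas phase stands at 32.3 kcal/mol above the complex of the two partners; C1-C9 is 1.52 Å long (bond order 0.95), C3-C5 is 2.01 Å long (0.69), C9-C5 is 2.19 Å long (0.13).

At 77% of that stretch the path is not yet at its end: the energy there lies 59.3 kcal/mol above the minimum at the product end of the path. The reaction has a -27.0 kcal/mol reaction energy in electronic energy between the minima at the two ends of the path at B3LYP-D3(BJ)/def2-SVP in the gas phase.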